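The forecaster saw the two drawn structures, the list of bonds that change, the method and the medium; it saw no energy, no length and no bond order. The reactant `C[C:2](=[CH2:1])[NH:7][CH:8](O)[NH:5]C` carries the methylamino nitrogen N5 on C8, the carbon that also bears the hydroxyl group and the nitrogen N7. N7 is joined to C2, which bears a methyl group and a double bond to the methylene carbon C1. In the product `C/[C:2]([CH2:1][NH:5]C)=[NH+:7]/[CH-:8]O` the nitrogen N5 sits on C1. N5-C1 forms and C8-N5 breaks. As drawn, N7 then bears a positive formal charge and C8 a negative one. The reacting atoms N5, C8, N7, C2 and C1 make up a ring of five atoms at the transition state.

The forecaster reasoned that a neutral molecule would here become a species with separated charges, with no surroundings to support them. It reasoned that the transition state should therefore look like the product. The forecaster argued that N7 would make C1 a poor target for the lone pair of N5. In the forecaster's view the hydroxyl group on C8 would do little to support a negative charge there. The forecaster thought that the methyl group on C2 would help the positive end only slightly. The forecaster concluded that both mismatches should make the barrier high. For the geometry it expected the breaking bond to be stretched already at the saddle point, and it expected the forming bond to be the shorter of the two.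

The geometry comes next. The calculation gives C8-N5 at 1.45 Å at the reactant end of the path. At the saddle point it gives N5-C1 at 1.57 Å and C8-N5 at 1.73 Å at the transition state, and the migrated nitrogen ends with N5-C1 at 1.46 Å at the product end of the path. To say how far each bond has come a scheme is needed: the bond orders are of Wiberg's kind, in the IAO basis and the charges are IAO charges, at B3LYP-D3(BJ)/def2-SVP. By this count the calculation finds that N5-C1 stands at 82% of its change in bond order at the transition state, while C8-N5 stands at 40% of its change in bond order. As for the sequence, along the path N5-C1 changes before C8-N5, and along the path the bonds change in one stage. The nitrogen in transit carries -0.42 e on N5 at the reactant end of the path and -0.20 e on N5 at the transition state.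

The height of the saddle point is the remaining question, and it needs a convention: unless something else is named, an energy here is an electronic energy at ωB97M-V/def2-TZVP on geometries from B3LYP-D3(BJ)/def2-SVP in the gas phase, and a barrier is counted from the minimum at the reactant end of the path. The calculation gives a 77.8 kcal/mol barrier in electronic energy above the minimum at the reactant end of the path at ωB97M-V/def2-TZVP//B3LYP-D3(BJ)/def2-SVP in the gas phase. For the whole step it gives a reaction energy of 49.9 kcal/mol in electronic energy between the minima at the two ends of the path at ωB97M-V/def2-TZVP//B3LYP-D3(BJ)/def2-SVP in the gas phase.

The verdicts go item by item. On the barrier: the blind forecast of 45.0 kcal/mol for the barrier in electronic energy above the minimum at the reactant end of the path at ωB97M-V/def2-TZVP//B3LYP-D3(BJ)/def2-SVP in the gas phase came out 32.8 kcal/mol too low. On the position of the saddle point: the blind forecast that the transition state would be late holds: this is a late transition state. On the forming bond: the blind forecast of 2.00 Å for N5-C1 at the transition state came out 0.43 Å too long. On the breaking bond: the forecast of 2.20 Å for C8-N5 came out 0.47 Å too long.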